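I start with the drawing: `CC(C)(c1ccco1)[C:2]#[CH:7].C[S:6][OH:1]>>CC(C)(c1ccco1)[C:2](=[CH2:7])[S@@:6](C)=[O:1]`. Partner A is `[CH:7]#[C:2]C(C)(C)c1ccco1`, which bears C2 and C7, and partner B is `C[S:6][OH:1]`, which bears O1, H1 and S6. In partner A, C2 carries a quaternary carbon with two methyl groups and a furan ring. C7 carries one hydrogen. In partner B, S6 carries a methyl group and O1, and O1 carries H1. As drawn, from left to right, this step is a syn addition of a sulfenic acid to an alkyne over five centres, giving the vinyl sulfoxide. I list the changes. C7-H1 forms. C2-S6 forms. O1-H1 breaks. Two bonds form and one breaks.

I ask what I need. How long are these three bonds at the saddle point? How far has each come? Which partner gives electrons? How high is the barrier, and where does the step end?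

I go to the saddle point. The optimised structure has 1.48 Å for C7-H1 and 2.35 Å for C2-S6 and 1.14 Å for O1-H1 at the transition state. I set the ends of the path beside that. O1-H1 starts as O1-H1 at 0.97 Å at the reactant end of the path. The new bonds finish as C7-H1 at 1.10 Å at the product end of the path and C2-S6 at 1.85 Å.

Now progress. By bond order is meant the Wiberg bond order in the IAO basis, by charge the IAO charge, at B3LYP-D3(BJ)/def2-SVP. I take the two bonds of the moving hydrogen next. C7-H1 stands at 35% of its change in bond order at the transition state, and O1-H1 stands at 36% of its change in bond order. At the transition state, O1-H1 and C7-H1 are about equally far along, and along the path O1-H1 and C7-H1 change together. Now the sulfur. C2-S6 stands at 47% of its change in bond order at the transition state. Where does that place the saddle point? On average the three forming and breaking bonds stand at 39% of their change in bond order, and the transition state is early. Along the path the bonds change in one stage.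

I return to the electrons. Partner B has given up 0.17 e of charge at the transition state, and partner A has taken up 0.17 e of charge at the transition state. At S6 I read 0.32 e on S6 at the reactant end of the path and 0.62 e on S6 at the transition state.

Now the energy. Read every energy as electronic energy at ωB97M-V/def2-TZVP on geometries from B3LYP-D3(BJ)/def2-SVP in the gas phase unless the sentence names something else, and every barrier as measured from the complex of the two partners. The step costs a barrier of 16.4 kcal/mol in electronic energy above the complex of the two partners at ωB97M-V/def2-TZVP//B3LYP-D3(BJ)/def2-SVP in the gas phase. And the end of the step? The calculation closes it with a reaction energy in electronic energy between the minima at the two ends of the path at ωB97M-V/def2-TZVP//B3LYP-D3(BJ)/def2-SVP in the gas phase that comes to -24.6 kcal/mol.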